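Two bonds have to break in `C[Se][C@@H:1]1[O:8][O:5][O:9][CH2:2]1>>[O:9]=[CH2:2].C[Se]/[CH:1]=[O+:8]\[O-:5]`: C1-C2 and O5-O9. As drawn, from left to right, this step is a cycloreversion of a primary ozonide to a carbonyl oxide and a carbonyl compound. The reactant is a five-membered ring with three oxygens in a row, O8, O5 and O9, closed by two carbons, C1 and C2. C1 carries one hydrogen and a methylselanyl group, with selenium bound directly to the ring carbon, and it is drawn as a stereocentre. C2 is a methylene carbon. With both bonds cut, the ring is gone and two molecules stand in its place. One is formaldehyde, where O9-C2 rises to a double bond. The other is the carbonyl oxide, where C1-O8 rises to a double bond, O8 bears a positive charge and O5 a negative charge, with the methylselanyl group and O5 drawn on the same side.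

On geometries from B3LYP-D3(BJ)/def2-SVP throughout: electronic energies in the gas phase, with barriers from the reactant at its lowest located minimum. From M06-2X/def2-TZVP to ωB97M-V/def2-TZVP this step's barrier goes from 30.8 kcal/mol to 28.7 kcal/mol: by -2.1 kcal/mol. The 31 steps of its class computed alike show -1.4 kcal/mol in the median for that change, eight of ten between -1.8 kcal/mol and -1.3 kcal/mol: this step lies under the lower end of that span. For a next step computed alike expect the barrier at ωB97M-V/def2-TZVP within 0.4 kcal/mol of its barrier at M06-2X/def2-TZVP plus the class's median: in the class itself that held for eight of ten or more of the steps. This step's own two misses: 2.1 kcal/mol with nothing added, 0.7 kcal/mol with the median added (29.4 kcal/mol against 28.7 kcal/mol); the second is outside the allowance. This step belongs to the 31 steps counted. ωB97M-V/def2-TZVP puts the barriers of this class too high, and here B3LYP-D3(BJ)/def2-SVP happens to be the better guide: in the gas phase it gives this step an electronic barrier of 19.2 kcal/mol above the reactant at its lowest located minimum.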